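`C[N-:4][N+:3]#[C:1]C(F)(F)F.C[C:6](C)=[CH2:5]>>C[N:4]1[N:3]=[C:1](C(F)(F)F)[C:6](C)(C)[CH2:5]1`

`C[N-:4][N+:3]#[C:1]C(F)(F)F.C[C:6]([N+](=O)[O-])=[CH2:5]>>C[N:4]1[N:3]=[C:1](C(F)(F)F)[C@:6](C)([N+](=O)[O-])[CH2:5]1`

Read from left to right, both reactions drawn here are of one class: each is a 1,3-dipolar cycloaddition of a nitrile imine to an alkene.

Common to the methyl member and the nitro member is the nitrile imine, a chain of C1, N3 and N4 with a triple bond between C1 and N3, a positive formal charge on N3 and a negative formal charge on N4. A trifluoromethyl group stands on C1 and a methyl group on N4. Its partner in each member is an alkene whose double bond joins C6 to the methylene end, C5. In both reactions two bonds form: C1-C6 and N4-C5. No bond is drawn as breaking. C6-C5 drops to a single bond, and C1-N3 is drawn as a double bond in the product, where the formal charges on N3 and N4 are gone. The one group that is changed stands on C6, an atom that gains a bond. C6 carries a methyl group in both alkenes, and its second substituent is a further methyl group in the methyl member and a nitro group in the nitro member. Each product is a five-membered ring of N4, N3, C1, C6 and C5. In the methyl member's product C6 bears two methyl groups; in the nitro member's product it bears a methyl group and a nitro group and is a stereocentre, drawn in one configuration.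

Electronic energy and the gas phase hold for every barrier here; two barriers that lie 1.0 kcal/mol or less apart count as too close to call; both levels are asked on one set of geometries, optimised at B3LYP-D3(BJ)/def2-SVP; the two barriers have one kind of zero: the separated molecules.

At M06-2X/def2-TZVP, the methyl member has a barrier of 11.1 kcal/mol and the nitro member one of 8.0 kcal/mol: the two lie 3.1 kcal/mol apart, and the nitro member has the lower barrier.

The methyl member comes to a barrier of 9.3 kcal/mol at ωB97M-V/def2-TZVP, the nitro member to one of 6.4 kcal/mol: the nitro member has the lower one, by 2.9 kcal/mol.

Going from M06-2X/def2-TZVP to ωB97M-V/def2-TZVP, the barrier of the methyl member moves by -1.8 kcal/mol, that of the nitro member by -1.6 kcal/mol; taken as the nitro member's barrier less the methyl member's, the gap is -3.1 kcal/mol at M06-2X/def2-TZVP and -2.9 kcal/mol at ωB97M-V/def2-TZVP, a move of 0.2 kcal/mol.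

Across 115 counted pairs of 134 reactions in this class, the same change of level moves a barrier by 1.4 kcal/mol in the median and a pair's gap by 0.2 kcal/mol, sizes without sign; eight of ten gaps move by 0.4 kcal/mol or less; counted over the 83 pairs whose gap is called at M06-2X/def2-TZVP: the same order at ωB97M-V/def2-TZVP in 81, the other order in none, too close to call in 2; the count holds this pair too.

Where a further pair of the class comes in, the gap at ωB97M-V/def2-TZVP is usually found within 0.4 kcal/mol of the gap at M06-2X/def2-TZVP; the barriers themselves move at least twice as far: 1.4 kcal/mol in the median against 0.2 kcal/mol; none of these numbers says how accurate either level is.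

Worked on this pair: a move of 0.2 kcal/mol, within the 0.4 kcal/mol that eight of ten keep; the pair's order holds: the nitro member has the lower barrier at M06-2X/def2-TZVP and at ωB97M-V/def2-TZVP.

How often such an estimate holds was counted on some computed cases of the class; for further cases it may hold less often.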